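`FC(F)(F)O/[CH:2]=[CH:9]/[CH2:3][N:4]=[N+:6]=[N-:8]`

With N8-C2 to form and N4-C3 to break in `FC(F)(F)O/[CH:2]=[CH:9]/[CH2:3][N:4]=[N+:6]=[N-:8]>>FC(F)(F)O[C@@H:2]([N:8]=[N+:6]=[N-:4])[CH:9]=[CH2:3]`, what changes at each reacting atom, and where does the barrier of this step stand among the steps of its class?

The step drawn here, read from left to right, is a [3,3]-sigmatropic shift of an allylic azide (Winstein rearrangement).

The reactant has one methylene carbon, C3, bonded to N4 of the azide group and to C9. The azide group runs N4, N6, N8, with the formal positive charge on N6 and the formal negative charge on the terminal nitrogen, N8. C9 is double-bonded to C2, and each of these two carbons bears one hydrogen. C2 also bears the oxygen of the trifluoromethoxy group, and that oxygen and C3 are drawn on opposite sides of the double bond. Read along the molecule, the atoms N8, N6, N4, C3, C9 and C2 form a row of six, with N8 and C2 at its ends and N4-C3 at its centre.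

The step joins the two ends of that row and opens it at the centre: N8-C2 forms and N4-C3 breaks. C3-C9 rises to a double bond, and C9-C2 drops to a single bond. N8-N6 and N6-N4 are drawn as double bonds on both sides of the arrow.

In the product, the azide group is bonded to C2 through N8, and N4 is the terminal nitrogen with the formal negative charge. C2 is a drawn stereocentre bearing hydrogen, the trifluoromethoxy oxygen, N8 and C9, and C3 is the methylene end of a new vinyl group.

Geometries from B3LYP-D3(BJ)/def2-SVP; on them electronic energies in the gas phase, barriers from the reactant at its lowest located minimum. 25.5 kcal/mol at B3LYP-D3(BJ)/def2-SVP, 23.8 kcal/mol at B3LYP-D3(BJ)/def2-TZVP: this step's barrier moves by -1.7 kcal/mol between the two. For that change the class's median is -2.2 kcal/mol over 46 steps computed alike; eight of ten lie between -2.6 kcal/mol and -1.6 kcal/mol; this step lies inside that span. What to allow for on a next step of this class computed alike: 0.6 kcal/mol around the barrier at B3LYP-D3(BJ)/def2-SVP with the class's median added, as in eight of ten or more of these steps. On this step itself 25.5 kcal/mol with the median added gives 23.3 kcal/mol, 0.5 kcal/mol from the 23.8 kcal/mol at B3LYP-D3(BJ)/def2-TZVP: within that allowance; without the median added the miss is 1.7 kcal/mol; this step is one of the 46 steps counted.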